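Which bonds have to be made and broken in the step `C=CC[N+:4](=[CH2:6])[O-:9].C/[CH:3]=[CH:2]/C=O>>C=CC[N:4]1[CH2:6][C@H:2](C=O)[C@@H:3](C)[O:9]1`, and what margin belongs on a further step of its class?

The step drawn here, read from left to right, is a 1,3-dipolar cycloaddition of a nitrone to an alkene.

The bonds to make are C6-C2, between the methylene end of the nitrone and the alkene carbon bearing the formyl group, and O9-C3, between the nitrone oxygen and the alkene carbon bearing the methyl group. Two double bonds lose their second bond: C6-N4 drops to a single bond, and C2-C3 drops to a single bond. On the left stand two molecules. In the nitrone, N4 has a formal positive charge and is bonded to an allyl group, double-bonded to the methylene carbon C6 and single-bonded to O9, which has a formal negative charge. The partner is a four-carbon aldehyde with a trans alkene: C3 carries a methyl group and one hydrogen, and C2 carries the formyl group and one hydrogen. On the right stands one neutral molecule, built on a saturated five-membered ring of N4, C6, C2, C3 and O9. In this ring, C2 and C3 are stereocentres, each drawn with a defined configuration.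

The two levels differ in how the energy is computed, not in the structures: the geometries are those of B3LYP-D3(BJ)/def2-SVP; reaction energies are differences between the separate, relaxed molecules of the two sides; all energies are electronic energies in the gas phase. The reaction energy of this step is -31.3 kcal/mol at M06-2X/def2-TZVP, -32.6 kcal/mol at ωB97M-V/def2-TZVP: a shift of -1.3 kcal/mol. In this class, with 482 steps counted, the median shift is -1.6 kcal/mol and eight of ten fall between -2.5 kcal/mol and -0.8 kcal/mol; this step is among those counted and lies inside that span. With a further step of this class in hand, take 1.6 kcal/mol off the value at M06-2X/def2-TZVP, and the result estimates that step's reaction energy at ωB97M-V/def2-TZVP, usually to within 0.9 kcal/mol, as far as that span reaches from the median; it is the shift's spread that the margin measures: how near either level comes to the true value is another matter. For this step the rule yields -31.3 kcal/mol less 1.6 kcal/mol, that is -32.9 kcal/mol, where ωB97M-V/def2-TZVP gives -32.6 kcal/mol, 0.3 kcal/mol away, inside the margin.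

How often such an estimate holds was counted on some computed cases of the class; for further cases it may hold less often.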